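`CC(=O)O[C:9]1=[CH:8][CH2:4][C:3](=O)[O:2][C@@H:7]1C`

Two bonds have to be broken, C4-C3 and C7-O2, and no new bond has to be made between atoms that start apart. The remaining work falls on bonds that are already in place: C4-C8 rises to a double bond, C9-C7 rises to a double bond, O2-C3 rises to a double bond, and C8-C9 drops to a single bond.

Here is the starting material, with its atoms labelled: `CC(=O)O[C:9]1=[CH:8][CH2:4][C:3](=O)[O:2][C@@H:7]1C`. It is a cyclic ester with six atoms in its ring, five carbons and one oxygen. Walking round the ring from the oxygen O2, you reach the carbonyl carbon C3, which carries the other oxygen of the ester. Next comes C4, a methylene carbon with two hydrogens. C8 carries one hydrogen and is double-bonded to C9. C9 carries an acetoxy group, attached through its oxygen. C7 carries a methyl group and one hydrogen, is a stereocentre, and is joined to O2, which completes the ring.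

Two molecules come out of this one ring. O2 and C3 leave with the carbonyl oxygen as carbon dioxide, `O=C=O`. The four carbons left over form an open chain, the diene `CC(=O)O/[C:9]([CH:8]=[CH2:4])=[CH:7]\C`, running C4, C8, C9, C7. C4 is now the methylene end of the chain, still with its two hydrogens, and C8 keeps its one hydrogen. The acetoxy group stays on C9, an inner carbon of the diene, and none of its own bonds appear among those that change. The methyl group stays on C7, which keeps its hydrogen and is now a doubly bonded carbon at the other end of the diene.

As drawn, this reaction is a retro-hetero-Diels-Alder loss of carbon dioxide from a 3,6-dihydro-2-pyranone to a diene; a card of that class is counted over 55 such reactions that we have computed ourselves, each with a path that joins its two ends; all of them are computed here along the path that forms the new stereogenic double bond in the (Z) form, and start from a 3,6-dihydro-2-pyranone with groups at position 6 and on the double bond. At ωB97M-V/def2-TZVP//B3LYP-D3(BJ)/def2-SVP in the gas phase, all energies are electronic; a barrier counts from the minimum at the reactant end of the path. The card's barriers have a median of 46.4 kcal/mol; eight of ten lie between 42.1 kcal/mol and 50.2 kcal/mol. With each member left out in turn, the median of the others misses its barrier by 2.9 kcal/mol on the mean and comes within two kcal/mol for 31% of them. Made without this reaction, the estimate is 46.5 kcal/mol. Calculated, the barrier is 42.1 kcal/mol. That lies at the lower edge of the span of the card's middle eight tenths. The estimate is 4.4 kcal/mol too high; this miss is larger than the card's mean error, 2.9 kcal/mol. At the saddle point, C4-C3: between 1.72 Å and 1.79 Å in eight of ten of the card's reactions, 1.76 Å by the card's estimate, 1.76 Å in the calculation; C7-O2: between 2.19 Å and 2.29 Å in eight of ten of the card's reactions, 2.25 Å by the card's estimate, 2.22 Å in the calculation. As judged by how far its bonds have changed, the saddle point is central.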